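`C/[C:7](=[N:8]/[C:1](O)=[CH2:9])[CH2:5]C`

Which structure results when C5-C9 is made and C5-C7 is broken in `C/[C:7](=[N:8]/[C:1](O)=[CH2:9])[CH2:5]C>>C[C-:7]=[N+:8]=[C:1](O)[CH2:9][CH2:5]C`, and how high is the barrier of that step?

The bonds that change in this step: a carbon-carbon bond forms, a carbon-carbon bond breaks, a carbon-nitrogen single bond becomes a double bond and a carbon-carbon double bond becomes a single bond; the members of its class, steps that start from one molecule, drawn from a public data set and recomputed here, share this pattern. Membership goes by the changing bonds and by which of them share an atom, not by what else the molecule bears; the largest member has 9 non-hydrogen atoms.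

The reactant is a single open-chain molecule. Its backbone runs from the methylene end C9 through C1 and N8 to C7. C9 is double-bonded to C1, C1 bears a hydroxyl group and is singly bonded to N8, and N8 is double-bonded to C7. C7 carries a methyl group and an ethyl group; C5 is the methylene carbon of that ethyl group and bears a methyl group of its own. C5-C7 breaks and C5-C9 forms, at two ends of the backbone that lie three bonds apart. C1-C9 drops to a single bond and C1-N8 rises to a double bond. The product is also an open chain, and what is new in it is a propyl chain on C1, made up of C9, C5 and the methyl group of C5, next to the hydroxyl group. N8 now has two double bonds, to C1 and to C7, and bears a formal positive charge. C7 bears a formal negative charge, and its neighbours are N8 and its methyl group.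

Both barriers count from the minimum at the reactant end of the path, at B3LYP-D3(BJ)/def2-SVP, with geometries and harmonic frequencies of that level, as an ideal gas at 298.15 K and 1 atm; in this class one molecule passes through the saddle point. From electronic to Gibbs free energy a barrier adds three changes: zero-point energy, thermal enthalpy, and entropy times minus the temperature. This step's barrier goes from 86.0 kcal/mol in electronic energy to 83.2 kcal/mol in free energy: by -2.8 kcal/mol. Four in five of 36 counted steps of the class show a correction from -3.8 kcal/mol to -0.8 kcal/mol, median -2.3 kcal/mol; this step's correction lies inside that range. For a further step of the class: its electronic barrier less 2.3 kcal/mol, margin 1.5 kcal/mol: enough in at least four of five counted steps. 86.0 kcal/mol less 2.3 kcal/mol leaves 83.7 kcal/mol; computed: 83.2 kcal/mol; the gap, 0.5 kcal/mol, lies inside the margin.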